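The forecaster's first thought on seeing the structures was of the methylene group, which would cut the nitro-bearing ring off from the triple bond. The reaction in question is `C[N:4]=[N+:9]=[N-:8].O=[N+]([O-])c1cccc(C[C:3]#[CH:1])c1>>C[n:4]1[n:9][n:8][c:3](Cc2cccc([N+](=O)[O-])c2)[cH:1]1`.

The step drawn here, read from left to right, is a 1,3-dipolar cycloaddition of an azide to an alkyne.

Partner A is `C[N:4]=[N+:9]=[N-:8]`, which bears N4, N8 and N9, and partner B is `[CH:1]#[C:3]Cc1cccc([N+](=O)[O-])c1`, which bears C1 and C3. The azide chain runs from N4 through N9 to N8, and the triple bond runs between C1 and C3. N4 carries the methyl group. C3 carries the methylene group that leads to the benzene ring with its nitro group, and C1 carries only its hydrogen. Two bonds form, N4-C1 and N8-C3. In the drawn product, N4, N9, N8, C3 and C1 make up a ring of five atoms, with the methyl group still on N4.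

What barrier would somebody expect from these drawings alone? With the ring cut off, the alkyne should behave like a plain terminal alkyne with an alkyl group. The forecaster judged the azide an ordinary, unactivated partner as well. It reasoned that both partners would have to bend before their orbitals could overlap productively, and it concluded that this cost would make up the barrier.

Which forming bond should be the shorter one at the transition state? The forecaster argued that N4 would be the nucleophilic end of the azide, and it expected N4 to attack the unsubstituted carbon C1. The forecaster reasoned that N8 would meet the substituted carbon C3 less readily, and it expected N8-C3 to be the longer of the two forming bonds.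

What should the transition state look like as a whole? The forecaster reasoned that the forming bonds would still be long at that point, and it expected the distortion of the partners to be considerable already. From this it judged that the transition state would be central.

Now to the optimised structure, and to the two new bonds in it. The calculation finds N4-C1 at 2.19 Å at the transition state; the forecast of 2.18 Å for N4-C1 came out 0.01 Å too short, which counts as a hit. The second new bond appears as N8-C3 at 2.20 Å. The forecast of 2.32 Å for N8-C3 came out 0.12 Å too long, which counts as a hit. The finished ring has N4-C1 at 1.36 Å at the product end of the path and N8-C3 at 1.36 Å.

How far has the bonding moved at the saddle point? For this question, by bond order is meant the Wiberg bond order in the IAO basis, by charge the IAO charge, at B3LYP-D3(BJ)/def2-SVP. The saddle point has N4-C1 with a bond order of 0.28 at the transition state and N8-C3 with a bond order of 0.28. The three bonds inherited from the partners appear there as N4-N9 with a bond order of 1.48, N9-N8 with a bond order of 2.10 and C1-C3 with a bond order of 2.55. Measured against the whole path, N4-C1 has made 22% of its change in bond order, and N8-C3 has made 21% of its change in bond order. On average the two forming bonds stand at 21% of their change in bond order, with a synchronicity of 0.98 at the transition state. The blind forecast that the transition state would be central does not hold: the transition state is early. N4-C1 and N8-C3 are about equally far along at the transition state, and along the path the bonds change in one stage.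

What motion carries the structure across the saddle point? The optimised structure has a single imaginary frequency of 422i cm-1. Of the stretching of the two forming bonds in the imaginary mode, N4-C1 makes up 37%, and of the stretching of the two forming bonds in the imaginary mode, N8-C3 makes up 63%.

Which pair of frontier orbitals lies closer in energy? On one side stand the HOMO of partner A at -7.0 eV at B3LYP-D3(BJ)/def2-SVP and the LUMO of partner B at -2.6 eV at B3LYP-D3(BJ)/def2-SVP. The opposite pairing consists of the HOMO of partner B at -7.5 eV at B3LYP-D3(BJ)/def2-SVP and the LUMO of partner A at -0.8 eV at B3LYP-D3(BJ)/def2-SVP. The gap from the HOMO of partner A to the LUMO of partner B at B3LYP-D3(BJ)/def2-SVP, 4.5 eV, is smaller than the gap from the HOMO of partner B to the LUMO of partner A at B3LYP-D3(BJ)/def2-SVP, 6.8 eV.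

What does it cost to reach the saddle point? For the energies, the level is ωB97M-V/def2-TZVP//B3LYP-D3(BJ)/def2-SVP in the gas phase, the energies are given in electronic energy and a barrier is counted from the complex of the two partners, unless something else is named. The bending of the two partners comes first in this account, since it can be read from each partner alone. The electronic distortion energy of partner B at B3LYP-D3(BJ)/def2-SVP in the gas phase, 8.8 kcal/mol, is smaller than that of partner A, 18.1 kcal/mol. The 18.1 kcal/mol of electronic energy to distort partner A, the 8.8 kcal/mol of electronic energy to distort partner B and the electronic interaction energy of -13.0 kcal/mol between them add up to the barrier of 13.9 kcal/mol in electronic energy above the separated molecules at B3LYP-D3(BJ)/def2-SVP in the gas phase.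

How do the two ends of the path compare? The whole step carries a -73.3 kcal/mol reaction energy at ωB97M-V/def2-TZVP//B3LYP-D3(BJ)/def2-SVP in the gas phase, in electronic energy, between the minima at the two ends of the path.

That leaves the height of the step itself. It comes out as a 23.4 kcal/mol barrier at ωB97M-V/def2-TZVP//B3LYP-D3(BJ)/def2-SVP in the gas phase, in electronic energy, above the complex of the two partners. The blind forecast of 27.0 kcal/mol for the barrier in electronic energy above the complex of the two partners at ωB97M-V/def2-TZVP//B3LYP-D3(BJ)/def2-SVP in the gas phase came out 3.6 kcal/mol too high.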